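`C[C:9]1=[CH:6][C:7](=O)[C@@H:8]1c1ccco1`

One group is swapped and nothing else: the substituent on C8 is 2-furyl in `C[C:9]1=[CH:6][C:7](=O)[C@@H:8]1c1ccco1` and trimethylsiloxy in `C[C:9]1=[CH:6][C:7](=O)[C@H:8]1O[Si](C)(C)C`. Both molecules are four-membered ring ketones with a methyl group on C9, a ring double bond between C9 and C6, and the carbonyl at C7. Each ring opens to a ketene, as `C[C:9]1=[CH:6][C:7](=O)[C@@H:8]1c1ccco1>>C/[C:9]([CH:6]=[C:7]=O)=[CH:8]/c1ccco1` shows for the 2-furyl member. C7-C8 breaks. In the same step, C7-C6 rises to a double bond, C9-C8 rises to a double bond and C6-C9 drops to a single bond. The swapped group sits on an atom that loses a bond: C8 is one end of the ring bond that opens, and C7, the carbonyl carbon, is the other end.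

A chemist holding either ring has a few plain questions. How high is the barrier for each? How far has the breaking bond gone at each transition state? What charge sits on its two carbons, and where does each step end?

For the barriers, energies are given in electronic energy at ωB97M-V/def2-TZVP//B3LYP-D3(BJ)/def2-SVP in the gas phase, unless something else is named, and a barrier is counted from the minimum at the reactant end of the path. In the calculation, going from the 2-furyl member to the trimethylsiloxy member raises the barrier in electronic energy above the minimum at the reactant end of the path at ωB97M-V/def2-TZVP//B3LYP-D3(BJ)/def2-SVP in the gas phase by 9.3 kcal/mol, from 29.6 kcal/mol to 38.9 kcal/mol.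

Now each transition state. By bond order is meant the Wiberg bond order in the IAO basis, by charge the IAO charge, at B3LYP-D3(BJ)/def2-SVP. The swapped group stands on C8. The bond to look at is C7-C8, the one that breaks. How far has it gone in each member? The share of its change in bond order that C7-C8 has made at the transition state of the 2-furyl member, 62%, and that at the transition state of the trimethylsiloxy member, 57%, are about the same. As for where each saddle point lies on the path, the transition state of the 2-furyl member is late, while the transition state of the trimethylsiloxy member is central.

Next come the open ketenes. The reaction energy in electronic energy between the minima at the two ends of the path at ωB97M-V/def2-TZVP//B3LYP-D3(BJ)/def2-SVP in the gas phase for the 2-furyl member, -1.3 kcal/mol, is higher than that for the trimethylsiloxy member, -2.6 kcal/mol.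

Then the charges on the two carbons of the breaking bond. C8 carries the swapped group, and the calculation finds that the charge on C8 at the transition state of the 2-furyl member, -0.25 e, is more negative than that at the transition state of the trimethylsiloxy member, -0.01 e. At the carbonyl carbon, the charge on C7 at the transition state of the trimethylsiloxy member, 0.37 e, is more negative than that at the transition state of the 2-furyl member, 0.41 e. Which of these charges goes with the barrier in this pair?

In this pair the lower barrier in electronic energy above the minimum at the reactant end of the path at ωB97M-V/def2-TZVP//B3LYP-D3(BJ)/def2-SVP in the gas phase goes with the more positive charge on C7 at the transition state.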